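`C/[CH:4]=[CH:10]\CC#N.N#Cc1cccc([C:8](=[O:1])[O:9][OH:6])c1>>C[C@H:4]1[C@@H:10](CC#N)[O:6]1.N#Cc1cccc([C:8]([OH:1])=[O:9])c1`

`C/[CH:4]=[CH:10]\CO.N#Cc1cccc([C:8](=[O:1])[O:9][OH:6])c1>>C[C@@H:4]1[C@H:10](CO)[O:6]1.N#Cc1cccc([C:8]([OH:1])=[O:9])c1`

The pair shown is made of two reactions of a single class: from left to right as drawn, an epoxidation of an alkene by a peracid (the Prilezhaev reaction) each time.

One thing differs between the two: the group on C10. The cyanomethyl member has a cyanomethyl group there, the hydroxymethyl member a hydroxymethyl group.

Left-hand side, for both members: an alkene with a double bond between C4 and C10, a methyl group on C4 and the varied group on C10, plus one and the same peracid. In that peracid, C8 carries O1 as its carbonyl oxygen, and O9 links C8 to O6, which bears H6.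

Right-hand side, again for both: an epoxide and a carboxylic acid. The epoxide is a three-membered ring of two carbons and one oxygen. Its ring atoms are C4, C10 and O6. In the acid, O9 is the carbonyl oxygen and the former H6 sits on O1.

New on the right-hand side: C4-O6, C10-O6 and H6-O1. Gone from the left-hand side: O6-O9 and O6-H6. C4-C10 drops to a single bond, C8-O1 drops to a single bond, and O9-C8 rises to a double bond.

Where the varied group sits: on C10 on each side, directly on an atom whose bonds change. On the left-hand side C10 is an alkene carbon; on the right-hand side it is a ring carbon bonded to O6. The group's methylene carbon is the atom attached to C10, and the cyano group or the hydroxyl group hangs on that methylene.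

Right-hand side less left-hand side, taken between the separate, relaxed molecules of the two sides: that is either member's reaction energy; which member has the lower, that is the more negative, reaction energy is said only for differences above 1.0 kcal/mol; the structures of reactants and products were optimised once, at B3LYP-D3(BJ)/def2-SVP, and both levels use them; the reaction energies compared are electronic ones, for the gas phase.

At B3LYP-D3(BJ)/def2-SVP, -51.8 kcal/mol is computed as the reaction energy of the cyanomethyl member, -54.8 kcal/mol as that of the hydroxymethyl member; the difference comes to 3.0 kcal/mol, and the lower value belongs to the hydroxymethyl member.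

The cyanomethyl member's reaction energy at B3LYP-D3(BJ)/def2-TZVP amounts to -49.1 kcal/mol, the hydroxymethyl member's to -51.2 kcal/mol: the hydroxymethyl member is lower in reaction energy by 2.1 kcal/mol.

Subtracting the cyanomethyl member's reaction energy from the hydroxymethyl member's gives the energy of a formal exchange: the hydroxymethyl member's reaction forwards, the cyanomethyl member's backwards.

The cyanomethyl member's reaction energy shifts by +2.7 kcal/mol between B3LYP-D3(BJ)/def2-SVP and B3LYP-D3(BJ)/def2-TZVP; the hydroxymethyl member's shifts by +3.6 kcal/mol; with its sign, the difference is -3.0 kcal/mol before and -2.1 kcal/mol after the change, 0.9 kcal/mol apart.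

In this class, where 570 pairs of 412 reactions are counted, this change of level shifts a reaction energy by 2.9 kcal/mol and the difference within a pair by 0.2 kcal/mol, median sizes; in eight pairs out of ten the difference changes by at most 0.5 kcal/mol; a lower member is named at B3LYP-D3(BJ)/def2-SVP in 314 pairs; at B3LYP-D3(BJ)/def2-TZVP that member stays lower in 302, gives way in none, and the call is too close in 12; this pair was itself counted.

For one more pair from the class, estimate the difference at B3LYP-D3(BJ)/def2-TZVP by the one at B3LYP-D3(BJ)/def2-SVP; eight times out of ten the two lie within 0.5 kcal/mol; in 302 of the 314 ranked pairs the lower member stays the same; single reaction energies are shifted at least twice as much, 2.9 kcal/mol against 0.2 kcal/mol in the median; the accuracy of either level is not what these counts test.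

This pair's own difference changes by 0.9 kcal/mol between the two settings, outside the rule's 0.5 kcal/mol; at B3LYP-D3(BJ)/def2-SVP as at B3LYP-D3(BJ)/def2-TZVP, the lower reaction energy belongs to the hydroxymethyl member.

How often such an estimate holds was counted on some computed cases of the class; for further cases it may hold less often.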